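Note to self on this step. The forecaster saw the structures, the bonds that change, the level, the medium and the question asked, and it saw no number from the calculation. Start where it started, with the drawn reaction: `c1ccc([N-:6][N+:2]#[CH:1])cc1.c1cncc([C:8]#[CH:7])c1>>c1ccc(-[n:6]2[n:2][cH:1][cH:7][c:8]2-c2cccnc2)cc1`. The step drawn here, read from left to right, is a 1,3-dipolar cycloaddition of a nitrile imine to an alkyne. Partner A is `[CH:1]#[N+:2][N-:6]c1ccccc1`, which bears C1, N2 and N6, and partner B is `[CH:7]#[C:8]c1cccnc1`, which bears C7 and C8.

Reading the drawing: C1 is drawn with a triple bond to N2, N2 carries the formal positive charge, and N6 carries the formal negative charge and the phenyl ring. In partner B, C7 bears the hydrogen and C8 bears the pyridine ring, with a triple bond drawn between them. C1-C7 and N6-C8 are the two new bonds. The product ring is five-membered, with the phenyl ring on N6 and the pyridine ring on C8.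

Now the forecaster's route. The forecaster thought partner A should be very reactive, with high-lying frontier orbitals well matched to the alkyne. It reasoned that the phenyl group on N6 would temper that reactivity slightly. It expected the pyridine ring on C8 to lower the acceptor orbital of the alkyne and to help the donor end of partner A engage. The forecaster inferred a barrier above the complex of the two partners from these points.

For the two contacts, the forecaster argued that C1 should carry the larger coefficient of the donor orbital and meet the open carbon C7. It expected N6 to be less nucleophilic after conjugation with the phenyl ring, and it expected the pyridine ring on C8 to hold that end back. The forecaster concluded that C1-C7 should be the shorter contact at the transition state, with N6-C8 stretched beyond it. The forecaster concluded that the barrier it had in mind and a strongly exothermic ring closure should give long forming bonds and an early transition state.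

Now the calculation, beginning with the shape of the path: the path runs in one stage. The level is ωB97M-V/def2-TZVP//B3LYP-D3(BJ)/def2-SVP in the gas phase, the energies are given in electronic energy and a barrier is counted from the complex of the two partners, unless something else is named.

How high is the climb? The calculation gives a 12.6 kcal/mol barrier at ωB97M-V/def2-TZVP//B3LYP-D3(BJ)/def2-SVP in the gas phase, in electronic energy, above the complex of the two partners. The blind forecast of 11.5 kcal/mol for the barrier in electronic energy above the complex of the two partners at ωB97M-V/def2-TZVP//B3LYP-D3(BJ)/def2-SVP in the gas phase was 1.1 kcal/mol too low, which counts as a hit.

What goes into that climb? Getting each partner into its transition-state geometry has a price, and the electronic distortion energy of partner A at B3LYP-D3(BJ)/def2-SVP in the gas phase, 8.0 kcal/mol, is larger than that of partner B, 4.3 kcal/mol. Against that cost stands an electronic interaction energy of -11.5 kcal/mol between the two distorted partners at the transition state at B3LYP-D3(BJ)/def2-SVP in the gas phase. The other end of the path brings a reaction energy of -102.9 kcal/mol at ωB97M-V/def2-TZVP//B3LYP-D3(BJ)/def2-SVP in the gas phase, in electronic energy, between the minima at the two ends of the path.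

Next, the geometry of the saddle point, one contact at a time. Start with the carbon-carbon contact, where the optimised structure has C1-C7 at 2.26 Å at the transition state. The forecast of 2.20 Å for C1-C7 was 0.06 Å too short, which counts as a hit. For scale, the path ends with C1-C7 at 1.41 Å at the product end of the path.

The carbon-nitrogen contact comes next, with N6-C8 at 2.69 Å at the transition state. The forecast of 2.45 Å for N6-C8 was 0.24 Å too short. Its value in the product ring is N6-C8 at 1.38 Å at the product end of the path.

Lengths are one gauge, and bond orders are the other. The bond orders are of Wiberg's kind, in the IAO basis and the charges are IAO charges, at B3LYP-D3(BJ)/def2-SVP. The two forming bonds show C1-C7 with a bond order of 0.26 at the transition state and N6-C8 with a bond order of 0.11. Partner A brings N2-N6 with a bond order of 1.45 and C1-N2 with a bond order of 2.13. Partner B brings C7-C8 with a bond order of 2.58.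

How far have the forming bonds come? Measured against the whole path, C1-C7 stands at 19% of its change in bond order, and N6-C8 stands at 9% of its change in bond order. For the pair there is a synchronicity of 0.64 at the transition state. On average the two forming bonds stand at 14% of their change in bond order at the transition state. The blind forecast that the transition state would be early holds: the transition state is early.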